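Take two of the four members side by side, the hydrogen member and the vinyl member. The hydrogen member, as drawn: `[CH:5]#[N+:2][O-:6].COC[C:4](C(F)F)=[O:8]>>COC[C@@:4]1(C(F)F)[O:6][N:2]=[CH:5][O:8]1`. The vinyl member: `C=C[C:5]#[N+:2][O-:6].COC[C:4](C(F)F)=[O:8]>>C=C[C:5]1=[N:2][O:6][C@@:4](COC)(C(F)F)[O:8]1`. Both start from a nitrile oxide and the same ketone, and both end in a five-membered ring holding two oxygens, one nitrogen and two carbons. The other two run the same way: `FC(F)(F)[C:5]#[N+:2][O-:6].COC[C:4](C(F)F)=[O:8]>>COC[C@@:4]1(C(F)F)[O:6][N:2]=[C:5](C(F)(F)F)[O:8]1` for the trifluoromethyl member and `Br[C:5]#[N+:2][O-:6].COC[C:4](C(F)F)=[O:8]>>COC[C@@:4]1(C(F)F)[O:6][N:2]=[C:5](Br)[O:8]1` for the bromo member.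

Read the labels and the job is plain. The ketone `COC[C:4](=[O:8])C(F)F` is the partner in all four, with C4 carrying the methoxymethyl group and the difluoromethyl group, and O8 double-bonded to C4. Two bonds form: C5-O8 and O6-C4. O8-C4 drops to a single bond, and C5-N2 is drawn triple in the nitrile oxide and double in the product. At the transition state the reacting atoms make a ring of five atoms in every member: C5, N2, O6, C4 and O8.

What changes is the group on C5, and that group sits right on a reacting atom. C5 is the carbon that takes up O8. In the product the group stays on C5, the ring carbon between N2 and O8. Sort the members by the atom that ties the group to C5, and the vinyl and trifluoromethyl members go together, each tied through a carbon. That carbon carries a double bond of its own in the vinyl member and three fluorines in the trifluoromethyl member. The bromo member is tied through bromine, and the hydrogen member through hydrogen. Ring size, the ketone and the atoms that take up the new bonds stay put across all four.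

Anyone choosing which nitrile oxide to make has three questions here. How high is the climb for each? Which other quantity moves along with it from member to member? And how do the two new bonds stand at the transition state?

Energies need a common footing: the level is ωB97M-V/def2-TZVP//B3LYP-D3(BJ)/def2-SVP in the gas phase and the energies are given in electronic energy, unless something else is named; a barrier is counted from the separated molecules. Over the series the calculation spans a range of 5.3 kcal/mol between the lowest and the highest value of the barrier in electronic energy above the separated molecules at ωB97M-V/def2-TZVP//B3LYP-D3(BJ)/def2-SVP in the gas phase in the series. Setting the four in line, in rising order of the barrier in electronic energy above the separated molecules at ωB97M-V/def2-TZVP//B3LYP-D3(BJ)/def2-SVP in the gas phase: the vinyl member, 7.5 kcal/mol; the bromo member, 8.6 kcal/mol; the trifluoromethyl member, 11.7 kcal/mol; the hydrogen member, 12.8 kcal/mol.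

Ring closure has an energy of its own, one number per member. For that step, in rising order of the reaction energy in electronic energy between the separate, relaxed molecules of the two sides at ωB97M-V/def2-TZVP//B3LYP-D3(BJ)/def2-SVP in the gas phase: the bromo member, -47.2 kcal/mol; the trifluoromethyl member, -44.4 kcal/mol, and the vinyl member, -44.4 kcal/mol, about the same; the hydrogen member, -41.6 kcal/mol. Does the reaction energy go along with the barrier here? Among the four members, in four of the five pairs that differ in both, the lower barrier in electronic energy above the separated molecules at ωB97M-V/def2-TZVP//B3LYP-D3(BJ)/def2-SVP in the gas phase goes with the lower reaction energy between the separate, relaxed molecules of the two sides, in the other one with the higher; in one further pair the barrier differs though the reaction energy does not. Now the transition states themselves. By bond order is meant the Wiberg bond order in the IAO basis, by charge the IAO charge, at B3LYP-D3(BJ)/def2-SVP. The transition state is early in all four members.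

C5 is where the group sits. What charge does it carry at the transition state? In rising order of the charge on C5 at the transition state: the bromo member, 0.01 e, and the hydrogen member, 0.02 e, about the same; the trifluoromethyl member, 0.10 e; the vinyl member, 0.20 e. Does that charge go along with the barrier? Among the four members, in four of the five pairs that differ in both, the lower barrier in electronic energy above the separated molecules at ωB97M-V/def2-TZVP//B3LYP-D3(BJ)/def2-SVP in the gas phase goes with the more positive charge on C5 at the transition state, in the other one with the less positive; in one further pair the barrier differs though that charge does not. The two oxygens come next. O6 is the oxygen bound to N2 in the starting nitrile oxide, and it is the atom that meets C4. In rising order of the charge on O6 at the transition state: the vinyl member, -0.35 e; the bromo member, -0.32 e, and the hydrogen member, -0.32 e, and the trifluoromethyl member, -0.32 e, about the same. O8 starts on the ketone and meets C5. In rising order of the charge on O8 at the transition state: the bromo member, -0.43 e, and the vinyl member, -0.43 e, and the hydrogen member, -0.42 e, about the same; the trifluoromethyl member, -0.39 e.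

Then the distances. How close has O8 come to C5 in each member? In rising order of the length of C5-O8 at the transition state: the trifluoromethyl member, 1.93 Å; the hydrogen member, 1.99 Å, and the vinyl member, 2.00 Å, about the same; the bromo member, 2.04 Å. Among the four members, in three of the five pairs that differ in both, the lower barrier in electronic energy above the separated molecules at ωB97M-V/def2-TZVP//B3LYP-D3(BJ)/def2-SVP in the gas phase goes with the longer C5-O8 distance at the transition state, in the other two with the shorter: the two do not go one way together; in one further pair the barrier differs though that distance does not. The second new bond is O6-C4. In rising order of the length of O6-C4 at the transition state: the bromo member, 2.07 Å, and the hydrogen member, 2.08 Å, and the vinyl member, 2.10 Å, about the same; the trifluoromethyl member, 2.18 Å.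

Within one member, how do the two new bonds stand against each other? For two of the members the optimised structures give the distances side by side: C5-O8 at the transition state of the vinyl member, 2.00 Å, is shorter than O6-C4, 2.10 Å, and C5-O8 at the transition state of the bromo member, 2.04 Å, and O6-C4, 2.07 Å, are about the same. Which of the two new bonds has come further in the hydrogen and trifluoromethyl members? At the transition state of the hydrogen member, O6-C4 and C5-O8 are about equally far along, and C5-O8 and O6-C4 are about equally far along at the transition state of the trifluoromethyl member.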